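`CC(=O)[C:7]1=[CH:8][C:1](=O)[C@@H:3]1F`

What sits around the reacting atoms? An acetyl group stands on C7, a fluorine and a hydrogen on C3, a carbonyl oxygen on C1, and a hydrogen on C8. The drawn reactant is a four-membered ring that carries these groups. The step as drawn is `CC(=O)[C:7]1=[CH:8][C:1](=O)[C@@H:3]1F>>CC(=O)/[C:7]([CH:8]=[C:1]=O)=[CH:3]/F`.

Which bonds change? C1-C3 breaks. C1-C8 rises to a double bond, C7-C3 rises to a double bond, and C8-C7 drops to a single bond.

The step drawn here, read from left to right, is an electrocyclic ring opening of a cyclobutenone to a vinylketene.

How high should the climb be? The forecaster reasoned that the fluorine should turn inward during the opening. It expected that turn to bring the barrier below that of the unsubstituted ring, a mistaken premise, since a π donor such as fluorine raises the barrier when it turns inward. The acetyl group was thought to cancel part of that supposed lowering.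

Should the step end below the reactant? The forecaster expected the opening of the small ring to outweigh the cost of making a ketene. It expected extended conjugation to stabilize the open product as well. It concluded that the step should run downhill.

How high is the barrier in the calculation? Energies are given in electronic energy at ωB97M-V/def2-TZVP//B3LYP-D3(BJ)/def2-SVP in the gas phase, unless something else is named, and a barrier is counted from the reactant at its lowest located minimum. The ring opening meets a 36.3 kcal/mol barrier in electronic energy above the reactant at its lowest located minimum at ωB97M-V/def2-TZVP//B3LYP-D3(BJ)/def2-SVP in the gas phase. The blind forecast of 27.0 kcal/mol for the barrier in electronic energy above the reactant at its lowest located minimum at ωB97M-V/def2-TZVP//B3LYP-D3(BJ)/def2-SVP in the gas phase was 9.3 kcal/mol too low.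

What does that barrier become in the other kinds of energy? Next to the bare value stands a 34.5 kcal/mol barrier in electronic energy with zero-point energy above the reactant at its lowest located minimum at ωB97M-V/def2-TZVP//B3LYP-D3(BJ)/def2-SVP in the gas phase. Enthalpy gives a 34.5 kcal/mol barrier in enthalpy above the reactant at its lowest located minimum at ωB97M-V/def2-TZVP//B3LYP-D3(BJ)/def2-SVP in the gas phase. The free-energy count gives a 34.5 kcal/mol barrier in free energy (harmonic, 1 atm) above the reactant at its lowest located minimum at ωB97M-V/def2-TZVP//B3LYP-D3(BJ)/def2-SVP in the gas phase. Going from electronic energy to free energy (harmonic, 1 atm) at B3LYP-D3(BJ)/def2-SVP in the gas phase lowers the barrier, counted from the reactant at its lowest located minimum, by 1.8 kcal/mol. The treatment of the low modes brings a 34.4 kcal/mol barrier in free energy (low modes after Grimme, 1 atm) above the reactant at its lowest located minimum at ωB97M-V/def2-TZVP//B3LYP-D3(BJ)/def2-SVP in the gas phase.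

What does the standard state do? The standard state of a free energy for a dissolved species is the fixed reference concentration at which that species is counted. On that footing the step shows a 34.5 kcal/mol barrier in free energy (harmonic, 1 M) above the reactant at its lowest located minimum at ωB97M-V/def2-TZVP//B3LYP-D3(BJ)/def2-SVP in the gas phase. The low-mode treatment then shows a 34.4 kcal/mol barrier in free energy (low modes after Grimme, 1 M) above the reactant at its lowest located minimum at ωB97M-V/def2-TZVP//B3LYP-D3(BJ)/def2-SVP in the gas phase.

Where does the count start? A second starting point gives a 36.0 kcal/mol barrier in electronic energy above the minimum at the reactant end of the path at ωB97M-V/def2-TZVP//B3LYP-D3(BJ)/def2-SVP in the gas phase.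

Where does the step lead? The step has a -6.2 kcal/mol reaction energy in electronic energy between the minima at the two ends of the path at ωB97M-V/def2-TZVP//B3LYP-D3(BJ)/def2-SVP in the gas phase. Its two ends also show a -10.6 kcal/mol reaction energy in electronic energy between the minima at the two ends of the path at B3LYP-D3(BJ)/def2-SVP in the gas phase. The two sides show a -8.0 kcal/mol reaction energy in electronic energy between the separate, relaxed molecules of the two sides at ωB97M-V/def2-TZVP//B3LYP-D3(BJ)/def2-SVP in the gas phase. As for the energy of the whole step, the blind forecast of -6.0 kcal/mol for the reaction energy in electronic energy between the separate, relaxed molecules of the two sides at ωB97M-V/def2-TZVP//B3LYP-D3(BJ)/def2-SVP in the gas phase was 2.0 kcal/mol too high, which counts as a hit.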